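In `C[C:4](=[O:5])[N-:1][N+:7]#[C:2]c1ncco1>>C[c:4]1[o:5][c:2](-c2ncco2)[n:7][n:1]1`, C2-O5 has to be made and no bond has to be broken outright: what else changes at the labelled atoms?

As drawn, from left to right, this step is a ring closure of an N-acyl nitrile imine to a 1,3,4-oxadiazole.

The left side is one open-chain molecule with two formal charges, negative on N1 and positive on N7. An acetyl group stands on N1: C4 is its carbonyl carbon, bearing the methyl group, and O5 is its carbonyl oxygen. C2 is triple-bonded to N7 and carries an oxazole ring. The chain O5, C4, N1, N7, C2 has five atoms, with O5 and C2 at its ends. Each end has a multiple bond to its neighbour in the chain: a double bond from O5 to C4, a triple bond from C2 to N7. No hydrogen moves, and no atom enters or leaves. The right side is one neutral molecule, an oxadiazole ring of the same five atoms. The new bond C2-O5 joins the two ends of the chain and closes that ring. C4-O5 drops to a single bond. N1-C4 rises to a double bond. C2-N7 drops to a double bond. The formal charges on N1 and N7 are gone in the product as drawn.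

The two reaction energies told here are taken between the reactant and the product, each at its lowest located minimum, as the product side's energy less the reactant side's; in this class one molecule becomes another; geometries, harmonic frequencies and energies are all computed at B3LYP-D3(BJ)/def2-SVP in the gas phase. For this step the calculation gives a reaction energy of -33.7 kcal/mol in electronic energy and of -31.9 kcal/mol with zero-point energy: its correction is +1.8 kcal/mol. With the count of molecules unchanged no vibration is won from free motion or lost to it; each vibration holds zero-point energy even at absolute zero, and the correction comes from how stiff the vibrations are on either side. Over all 14,077 computed steps in which one molecule becomes another, whatever their class, none larger than 26 non-hydrogen atoms, around a median of 0.0 kcal/mol, four in five of the corrections lie from -0.9 kcal/mol to +1.8 kcal/mol; for a step whose class is not counted, that gives: the electronic reaction energy as it stands, margin 1.8 kcal/mol. Set apart as this class, 134 counted steps show a median correction of +1.6 kcal/mol, with +1.5 kcal/mol to +1.9 kcal/mol for four in five; the step told here stands inside that range. With the class known, add 1.6 kcal/mol to a further step's electronic reaction energy to get the one with zero-point energy, with a margin of 0.3 kcal/mol (how far that range reaches from its median); a margin here is on the correction alone, not on the reaction energy's own accuracy. This step by the coarser rule: -33.7 kcal/mol unchanged, against -31.9 kcal/mol from the calculation, a gap of 1.8 kcal/mol, inside that rule's margin of 1.8 kcal/mol. By the class's median, -33.7 kcal/mol plus 1.6 kcal/mol, the estimate for this step is -32.1 kcal/mol: a gap of 0.2 kcal/mol to the computed -31.9 kcal/mol, inside the class's margin of 0.3 kcal/mol; here the class's rule comes nearer. On the same geometries the more reliable ωB97M-V/def2-TZVP gives this step an electronic reaction energy of -44.7 kcal/mol.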